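Notes on one step, for later. `C(N)(=O)[C@@]1(CC(C)(C)c2c1c(n(c2[CH:1]=[O:3])-c1ccccc1)C)C.C1[C:5]([N:8]2[C@H]([C:4]([OH:10])=O)CCC2)=[CH:7]COC1>>CC1(C)c2c(c(C)n(-c3ccccc3)c2[C@@H:1]([OH:3])[C@H:7]2COCC/[C:5]2=[N+:8]2/[C@H]([C:4](=O)[O-:10])CCC2)[C@](C(=O)N)(C1)C`

In the substrate, C1 is the aldehyde carbon, joined by a double bond to O3. That aldehyde group stands on a five-membered ring, beside the ring nitrogen, which carries a phenyl group. In the pyranone proline enamine, N8 is the proline nitrogen and carries C5, which is joined by a double bond to C7. C7 bears one hydrogen. C5 and C7 both belong to the oxygen-containing ring. That ring is six-membered, with one oxygen. On the proline ring, the carbon next to N8 bears the acid group: C4 is the acid carbon, and O10 carries H10.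

Comparing the two sides of the drawing: two bonds form, C1-C7 and O3-H10, and one breaks, H10-O10. C5-C7 falls to a single bond, N8-C5 becomes a double bond, and C1-O3 falls to a single bond. In the product, N8 has a formal plus charge and O10 a formal minus charge.

As drawn, the step is an addition of a proline enamine to an aldehyde.

Open questions: how close are C1 and C7 at the transition state? Where does H10 stand between O10 and O3? How large is the barrier?

The optimised saddle point shows C1-C7 at 1.96 Å and O3-H10 at 1.41 Å and H10-O10 at 1.05 Å in the transition state. For the two new bonds, the reference is C1-C7 at 1.55 Å at the product end and O3-H10 at 0.99 Å in the path's last minimum. For the bond that breaks, it is H10-O10 at 0.98 Å in the path's first minimum.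

Next, how far has each bond changed? Bond orders are Wiberg's, taken from GFN2-xTB. For the two forming bonds, the computation yields a C1-C7 bond order of 0.42 at the transition state and an O3-H10 bond order of 0.19. On the acid side there is an H10-O10 bond order of 0.64 next to an O10-C4 bond order of 1.26. On the enamine side there is a C5-C7 bond order of 1.35 next to an N8-C5 bond order of 1.36. The aldehyde group shows a C1-O3 bond order of 1.39.

Now the energies. A neural network potential named OrbMol v2 yielded both energies and geometries. For what comes now, counting starts at the isolated molecules, in gas-phase free energy (low modes treated after Grimme, 298 K, 1 atm), if nothing else is said. How high is the saddle point? The step has a barrier of 26.5 kcal/mol. And the product side? The calculation puts it at a reaction energy of 11.0 kcal/mol between the isolated, relaxed molecules of the two sides. The path was traced from one starting conformer. The potential stands in for ωB97M-V with def2-TZVPD. A fit to DFT on like steps lowered the energy of the saddle point by three tenths of a kcal/mol.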